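`CC[C:8](=[O:7])[CH2:9][B:5]1OCCCO1`

On the boron atom B5 in the reaction `CC[C:8](=[O:7])[CH2:9][B:5]1OCCCO1>>CC[C:8]([O:7][B:5]1OCCCO1)=[CH2:9]` sit two ring oxygen atoms and the methylene carbon C9; next to C9 stands the carbonyl carbon C8, which bears the ethyl group and O7. Across the arrow, B5-O7 forms, B5-C9 breaks, C9-C8 rises to a double bond and C8-O7 drops to a single bond. The step drawn here, read from left to right, is a 1,3-shift of boron from carbon to oxygen in an alpha-boryl ketone.

From the structures one would expect the cost of the step to lie in bringing the empty p orbital of B5 to a lone pair on O7 while the boron-carbon bond is still partly intact. The forecaster reasoned that the two ring oxygen atoms would already donate into that orbital and would weaken the grip of boron on O7. It expected the path across B5, C9, C8 and O7 to force the boron-carbon bond to break at an awkward angle. For the energy of the whole step, the forecaster argued that a boron-oxygen bond would be stronger than a boron-carbon bond and that this gain would outweigh the cost of giving up the ketone. It reasoned that competition for the boron p orbital would dampen the benefit of a third boron-oxygen bond.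

For all that comes next, unless the sentence names something else, read every energy as electronic energy at ωB97M-V/def2-TZVP on geometries from B3LYP-D3(BJ)/def2-SVP in the gas phase and every barrier as measured from the reactant at its lowest located minimum. The calculation arrives at a 27.1 kcal/mol barrier above the reactant at its lowest located minimum, in electronic energy at ωB97M-V/def2-TZVP//B3LYP-D3(BJ)/def2-SVP in the gas phase. The blind forecast of 26.0 kcal/mol for the barrier in electronic energy above the reactant at its lowest located minimum at ωB97M-V/def2-TZVP//B3LYP-D3(BJ)/def2-SVP in the gas phase was 1.1 kcal/mol too low, which counts as a hit.

The lowest minimum of the reactant is one zero for this count. The minimum at the reactant end of the path is a starting point of its own, and from there the calculation finds a 25.0 kcal/mol barrier above the minimum at the reactant end of the path, in electronic energy at ωB97M-V/def2-TZVP//B3LYP-D3(BJ)/def2-SVP in the gas phase.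

The level of theory can be varied on the same geometries. With the saddle point and the minima on both sides kept as optimised at B3LYP-D3(BJ)/def2-SVP, the barrier in electronic energy above the reactant at its lowest located minimum in the gas phase comes to 28.9 kcal/mol at B3LYP-D3(BJ)/def2-SVP, 27.0 kcal/mol at PBE0-D3(BJ)/def2-TZVP, 30.7 kcal/mol at ωB97X-D/6-311+G(d,p) and 27.1 kcal/mol at ωB97M-V/def2-TZVP. Two of these values can be read as shifts. Set against B3LYP-D3(BJ)/def2-SVP, PBE0-D3(BJ)/def2-TZVP//B3LYP-D3(BJ)/def2-SVP lowers the barrier, counted from the reactant at its lowest located minimum, by 1.9 kcal/mol; both barriers are in electronic energy in the gas phase. In the same comparison, set against B3LYP-D3(BJ)/def2-SVP, ωB97X-D/6-311+G(d,p)//B3LYP-D3(BJ)/def2-SVP raises the barrier, counted from the reactant at its lowest located minimum, by 1.8 kcal/mol; both barriers are in electronic energy in the gas phase.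

Last comes the surrounding medium, treated as a continuum. The barrier, counted from the reactant at its lowest located minimum, moves by 0.0 kcal/mol on the way from the gas phase into a conductor-like polarizable continuum model of acetonitrile, at B3LYP-D3(BJ)/def2-SVP, in electronic energy: the two values count as about the same. Next, the barrier, counted from the reactant at its lowest located minimum, moves by 0.0 kcal/mol on the way from the gas phase into the SMD (solvation model based on density) continuum model of acetonitrile, at B3LYP-D3(BJ)/def2-SVP, in electronic energy: the two values count as about the same. Going over to the second solvent, the barrier, counted from the reactant at its lowest located minimum, moves by 0.0 kcal/mol on the way from the gas phase into a conductor-like polarizable continuum model of toluene, at B3LYP-D3(BJ)/def2-SVP, in electronic energy: the two values count as about the same. The remaining model of that solvent brings a shift of its own: the barrier, counted from the reactant at its lowest located minimum, moves by 0.2 kcal/mol on the way from the gas phase into the SMD (solvation model based on density) continuum model of toluene, at B3LYP-D3(BJ)/def2-SVP, in electronic energy: the two values count as about the same.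

The step ends at the product `C=C(CC)OB1OCCCO1`. The step leads to a -8.2 kcal/mol reaction energy between the reactant and the product, each at its lowest located minimum, in electronic energy at ωB97M-V/def2-TZVP//B3LYP-D3(BJ)/def2-SVP in the gas phase. As for the product end, the blind forecast of -13.0 kcal/mol for the reaction energy in electronic energy between the reactant and the product, each at its lowest located minimum at ωB97M-V/def2-TZVP//B3LYP-D3(BJ)/def2-SVP in the gas phase was 4.8 kcal/mol too low. The path closes with a -10.1 kcal/mol reaction energy between the minima at the two ends of the path, in electronic energy at ωB97M-V/def2-TZVP//B3LYP-D3(BJ)/def2-SVP in the gas phase. The same path also has a -11.5 kcal/mol reaction energy between the minima at the two ends of the path, in electronic energy at B3LYP-D3(BJ)/def2-SVP in the gas phase.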